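`N#C[C:8]1=[C:4](C#N)[C@H:9]2[CH2:10][CH2:6][C@@H:3]1[CH:2]=[C:5]2C(F)(F)F`

Cyano groups sit on C4 and C8, next to the reacting carbons C9 and C3, and a trifluoromethyl group sits on C5, next to C9, in `N#C[C:8]1=[C:4](C#N)[C@H:9]2[CH2:10][CH2:6][C@@H:3]1[CH:2]=[C:5]2C(F)(F)F>>N#C[c:8]1[c:4](C#N)[cH:9][c:5](C(F)(F)F)[cH:2][cH:3]1.[CH2:10]=[CH2:6]`. The step drawn here, read from left to right, is a retro-Diels-Alder loss of an alkene from a bicyclooctadiene to an arene. The reactant has two bridgehead carbons, C9 and C3, each bearing one hydrogen, and three two-carbon bridges join them. One bridge is the double bond C4-C8, with C4 bonded to C9 and C8 bonded to C3. Another is the double bond C2-C5, with C5 bonded to C9 and C2, which bears a hydrogen, bonded to C3. The remaining bridge consists of the methylene carbons C10 and C6, joined by a single bond, with C10 on C9 and C6 on C3. Any two bridges and the two bridgehead carbons form a six-membered ring. Two bonds break, C9-C10 and C3-C6. C6-C10 rises to a double bond, and these two carbons leave as ethene. The six carbons C8, C4, C9, C5, C2 and C3 make up the ring of the arene, in which C9-C4, C9-C5, C8-C3 and C3-C2, drawn single in the reactant, gain double-bond character. C4-C8 and C2-C5, drawn double in the reactant, are ring bonds of the arene as well. In that product the cyano-bearing carbons C8 and C4 are neighbours, and C9, bearing a hydrogen, lies between C4 and C5. Every barrier is taken from the reactant at its lowest located minimum; nothing was optimised in a solvent model: the gas-phase geometries are kept, and the energy in such a model is computed on them as they are; one level serves throughout, B3LYP-D3(BJ)/def2-SVP, and the energies are electronic. This step's barrier is 30.9 kcal/mol in the gas phase and 30.6 kcal/mol in a conductor-like polarizable continuum model of toluene, a shift of -0.3 kcal/mol with the change of medium. In the class as counted, 158 steps, the same change of medium shifts the barrier by -0.4 kcal/mol in the median, and by -0.6 kcal/mol to -0.1 kcal/mol in eight of ten; this step, itself counted, lies within that span. Turning to a further step of this class, the estimate of the barrier in the conductor-like model of toluene is the value in the gas phase less 0.4 kcal/mol, plus or minus 0.3 kcal/mol, the span's greatest distance from the median; the margin is as wide as the shift scatters in the class and says nothing of a model's accuracy; more than half of the median shift is margin here (0.3 kcal/mol of 0.4 kcal/mol): the direction carries to a further step, the size much less so. Carried out on this step, the rule gives 30.9 kcal/mol less 0.4 kcal/mol, that is 30.5 kcal/mol, and the calculation in the conductor-like model of toluene has 30.6 kcal/mol; the gap, 0.1 kcal/mol, lies inside the margin; had nothing been taken off, 0.3 kcal/mol would lie between the two.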